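In `CCC(=O)[C:4]1=[CH:3][CH2:2][S:9][CH:8]=[CH:6]1>>CCC(=O)/[C:4]([CH:3]=[CH2:2])=[CH:6]/[CH:8]=[S:9]` one bond has to break, S9-C2, and no bond has to be made. The other changes run through the ring atoms as drawn: S9-C8 rises to a double bond, C2-C3 rises to a double bond and C4-C6 rises to a double bond, while C3-C4 drops to a single bond and C6-C8 drops to a single bond. The ring of the reactant has six atoms, sulfur among them. The propanoyl group stands on C4. As drawn, from left to right, this step is a six-electron ring opening of a 2H-thiopyran, in which the bond from sulfur to the saturated ring carbon breaks, to an open-chain thiocarbonyl compound with a cis middle double bond.

The saddle point and the minima on both sides were optimised at B3LYP-D3(BJ)/def2-SVP in gas phase, and that level is the geometry's own. Every other level in this discussion is a single point on those structures. Two questions stay open for this one saddle point. How high is the barrier to breaking S9-C2 at each level? And how far does the number from each single point lie from the number at the geometry's own level?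

Unless the sentence names something else, read every energy as electronic energy at B3LYP-D3(BJ)/def2-SVP in the gas phase and every barrier as measured from the reactant at its lowest located minimum. For the opening of the ring, the calculation has a barrier of 25.4 kcal/mol at B3LYP-D3(BJ)/def2-SVP in the gas phase, in electronic energy, above the reactant at its lowest located minimum. The first single point on these structures yields a barrier of 25.2 kcal/mol at B3LYP/6-31G(d)//B3LYP-D3(BJ)/def2-SVP in the gas phase, in electronic energy, above the reactant at its lowest located minimum. The second single point comes out with a barrier of 32.7 kcal/mol at ωB97X-D/def2-TZVP//B3LYP-D3(BJ)/def2-SVP in the gas phase, in electronic energy, above the reactant at its lowest located minimum.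

How much energy lies between the closed ring and the open chain? The step carries a reaction energy of 18.4 kcal/mol at B3LYP-D3(BJ)/def2-SVP in the gas phase, in electronic energy, between the reactant and the product, each at its lowest located minimum. The first single point comes to a reaction energy of 16.0 kcal/mol at B3LYP/6-31G(d)//B3LYP-D3(BJ)/def2-SVP in the gas phase, in electronic energy, between the reactant and the product, each at its lowest located minimum. The second single point comes to a reaction energy of 23.5 kcal/mol at ωB97X-D/def2-TZVP//B3LYP-D3(BJ)/def2-SVP in the gas phase, in electronic energy, between the reactant and the product, each at its lowest located minimum.

Now the shifts in the barrier, taken in the same order of levels. In electronic energy in the gas phase, the change from B3LYP-D3(BJ)/def2-SVP to B3LYP/6-31G(d)//B3LYP-D3(BJ)/def2-SVP moves the barrier, counted from the reactant at its lowest located minimum, by 0.2 kcal/mol: the two values count as about the same. The remaining comparison concerns the second single point. In electronic energy in the gas phase, the change from B3LYP-D3(BJ)/def2-SVP to ωB97X-D/def2-TZVP//B3LYP-D3(BJ)/def2-SVP raises the barrier, counted from the reactant at its lowest located minimum, by 7.3 kcal/mol.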